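The forecaster reasoned that both hydrogens on the acetal carbon would have to leave as a unit, with nothing else around to take them. For my own reference the reaction is `C1C[O:2][CH2:3][O:9]C1>>C1C[O+:2]=[C-:3][O:9]C1.[H][H]`, starting from `C1C[O:2][CH2:3][O:9]C1`. Reading the drawing: C3 sits between the two ring oxygens O2 and O9 and carries H3a and H3b. C3-H3a breaks, C3-H3b breaks, and H3a-H3b forms, so the reacting atoms C3, H3a and H3b make a ring of three atoms at the saddle point. What is left is `[C-]1=[O+]CCCO1` plus `[H][H]`.

How the forecast went on. The forecaster argued that two strong bonds from carbon to hydrogen would be largely broken while the bond between the hydrogens would be only partly made, and it reasoned that this should make the elimination very costly. The forecaster held that the two oxygens should make the divalent carbon cheaper than an alkyl one, yet it still expected a high barrier. On geometry, the forecaster pictured an unsymmetrical saddle point. It expected C3-H3b to be the stretched bond and the other carbon-hydrogen bond to be stretched less. The forecaster thought that the new bond between the hydrogens would already be close to its final length. The forecaster assumed that the products would lie a long way up in energy, and it concluded that the transition state should be late.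

Now the calculation, geometry to begin with. At the reactant the calculation gives C3-H3a measuring 1.10 Å at the reactant end of the path and C3-H3b measuring 1.12 Å. The saddle point shows 1.07 Å for H3a-H3b and 1.21 Å for C3-H3a and 1.86 Å for C3-H3b at the transition state, and for reference the free product has H3a-H3b measuring 0.76 Å at the product end of the path. The saddle point thus has H3a-H3b further from its final length than the forecaster expected. It is a proper saddle point with a single imaginary frequency of 1180i cm-1, and the path runs in one stage.

Note on conventions before the electronic quantities: charges are IAO charges and bond orders are Wiberg bond orders in the IAO basis, at B3LYP-D3(BJ)/def2-SVP. Both carbon-hydrogen bonds are still there in part, and the bond order of C3-H3a at the transition state, 0.64, is larger than that of C3-H3b, 0.49. The calculation gives a bond order of 0.30 for H3a-H3b at the transition state. On the overall position, on average the three forming and breaking bonds stand at 36% of their change in bond order. For the charges on the leaving hydrogens, the calculation gives 0.16 e on H3a and -0.18 e on H3b.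

Then the energy. Convention: energies are given in electronic energy at M06-2X/def2-TZVP//B3LYP-D3(BJ)/def2-SVP in the gas phase, unless something else is named, and a barrier is counted from the minimum at the reactant end of the path. The calculation gives a 90.6 kcal/mol barrier in electronic energy above the minimum at the reactant end of the path at M06-2X/def2-TZVP//B3LYP-D3(BJ)/def2-SVP in the gas phase. For the whole step it gives a reaction energy of 60.3 kcal/mol in electronic energy between the minima at the two ends of the path at M06-2X/def2-TZVP//B3LYP-D3(BJ)/def2-SVP in the gas phase.

Verdicts, item by item. On the height: the blind forecast of 80.0 kcal/mol for the barrier in electronic energy above the minimum at the reactant end of the path at M06-2X/def2-TZVP//B3LYP-D3(BJ)/def2-SVP in the gas phase came out 10.6 kcal/mol too low. On the new bond: the blind forecast of 0.95 Å for H3a-H3b at the transition state came out 0.12 Å too short, which counts as a hit. On the stretched bond: the forecast of 1.50 Å for C3-H3b came out 0.36 Å too short. On where the saddle point lies: the blind forecast that the transition state would be late does not hold: the transition state is early.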